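What happens to the barrier of this ring closure when the methyl group on the diene is swapped for a tert-butyl group?

Start with what is drawn. The methyl member is `C[C:8]([CH:9]=[CH2:1])=[CH2:4].N#C[C:5]#[CH:6]>>C[C:8]1=[CH:9][CH2:1][C:5](C#N)=[CH:6][CH2:4]1`. The tert-butyl member starts from `[CH2:1]=[CH:9][C:8](=[CH2:4])C(C)(C)C` and meets the same partner, `[CH:6]#[C:5]C#N`. C1 and C4 are the two ends of the diene, C5 and C6 are the alkyne carbons, and C5 carries the cyano group. C1-C5 and C4-C6 form in the same step, and the ring that closes has six atoms. The group that varies sits on C8, the inner diene carbon joined to C4 and C9. C8 forms no new bond of its own. The change stands next to a reacting atom.

From these structures the forecaster reasoned that the diene would have to fold to bring C1 and C4 to the same side. The forecaster expected the methyl diene to rest in the extended shape and to pay a price for folding. It reasoned that a tert-butyl group would press against the C1 methylene in the extended shape, and that this diene would already rest folded. The forecaster expected the tert-butyl member to be spared that price and to have the lower barrier. It expected a slight twist of that diene at the transition state to eat back part of the gap.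

Energies are given in electronic energy at ωB97M-V/def2-TZVP//B3LYP-D3(BJ)/def2-SVP in the gas phase and a barrier is counted from the separated molecules, unless something else is named. On the direction of the effect, the blind forecast that the tert-butyl member would have the lower barrier holds: the barrier in electronic energy above the separated molecules at ωB97M-V/def2-TZVP//B3LYP-D3(BJ)/def2-SVP in the gas phase for the tert-butyl member, 17.6 kcal/mol, is lower than that for the methyl member, 19.9 kcal/mol. As for the size of the gap, the blind forecast of 2.0 kcal/mol for the gap by which the tert-butyl member would lie below the other, both barriers taken in electronic energy above the separated molecules at ωB97M-V/def2-TZVP//B3LYP-D3(BJ)/def2-SVP in the gas phase, came out 0.3 kcal/mol too small, which counts as a hit. In the calculation, the barrier in electronic energy above the separated molecules at ωB97M-V/def2-TZVP//B3LYP-D3(BJ)/def2-SVP in the gas phase of the tert-butyl member lies 2.3 kcal/mol below that of the methyl member.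

Now to the transition states. For these, bond orders are Wiberg bond orders in the IAO basis, at B3LYP-D3(BJ)/def2-SVP. The bond to ask about next is C4-C6, at the carbon beside the group that was changed. The optimised structures have C4-C6 at 2.10 Å at the transition state of the methyl member and C4-C6 at 2.13 Å at the transition state of the tert-butyl member. The other new bond is C1-C5. C4-C6 at the transition state of the methyl member, 2.10 Å, is shorter than C1-C5, 2.56 Å, and C4-C6 is further along than C1-C5 at the transition state of the methyl member. C1-C5 at the transition state of the tert-butyl member, 2.58 Å, is longer than C4-C6, 2.13 Å, and at the transition state of the tert-butyl member, C1-C5 is less advanced than C4-C6. Across the pair, the two members are about the same in the C1-C5 distance, the mean share of their change in bond order that the two forming bonds have made and the synchronicity, all at the transition state. The transition state is early in both members.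

The step ends at the rings `CC1=CCC(C#N)=CC1` and `CC(C)(C)C1=CCC(C#N)=CC1`. For these two ends, the computed energies say that the reaction energy in electronic energy between the separate, relaxed molecules of the two sides at ωB97M-V/def2-TZVP//B3LYP-D3(BJ)/def2-SVP in the gas phase for the methyl member, -68.9 kcal/mol, is higher than that for the tert-butyl member, -70.7 kcal/mol. Finally, in the calculation, the barrier in electronic energy above the separated molecules at B3LYP-D3(BJ)/def2-SVP in the gas phase for the tert-butyl member, 10.3 kcal/mol, is lower than that for the methyl member, 13.3 kcal/mol.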